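`F[C:4]([CH:1]=[CH2:3])=[CH2:2].CC(=O)/[CH:8]=[CH:6]/Cl`

Let us start where the forecaster started, with nothing but the two drawings on the board. The forecaster thought of a ring closure in which the four-carbon chain adds across the double bond of the other molecule. The forecaster reasoned that the acetyl group and the chlorine both pull electrons out of that double bond, so that the fluorinated chain would be the one to supply them. It reasoned further that the fluorine feeds its lone pairs into the chain and should build up electron density at the neighbouring end carbon, C2. The forecaster argued that the acetyl group polarises the double bond so that C6 would be the electrophilic end. From this the forecaster concluded that C2 and C6 are the matched pair, and that their contact should be the tighter of the two at the saddle point. The forecaster pictured C3-C8 as the longer contact, since the acetyl group should steady whatever builds up on C8 while that bond stays long. The forecaster judged both molecules to be only mildly activated, and it expected a barrier of middling height. For the position of the saddle point the forecaster expected a central one.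

Now let us fix the names before we go on: partner A is `[CH2:3]=[CH:1][C:4](=[CH2:2])F`, which bears C1, C2, C3 and C4, and partner B is `CC(=O)/[CH:8]=[CH:6]/Cl`, which bears C6 and C8. What the drawings alone tell us is plain enough. C3-C8 forms and C2-C6 forms, so a six-membered carbocycle is drawn in the product `CC(=O)[C@@H:8]1[CH2:3][CH:1]=[C:4](F)[CH2:2][C@H:6]1Cl`. Within the chain, C1-C4 rises to a double bond, while C3-C1 drops to a single bond and C4-C2 drops to a single bond. On the other molecule C8-C6 drops to a single bond. The fluorine stays on C4, the chlorine on C6 and the acetyl group on C8. At the saddle point the reacting atoms form a ring of six atoms, in the endo arrangement.

We turn to the geometry, and we take the contact at the acetyl-bearing carbon to begin with. The optimised saddle point has a C3-C8 distance of 2.46 Å at the transition state. On that contact, the forecast of 2.42 Å for C3-C8 was 0.04 Å too short, which counts as a hit. The other contact joins the carbon next to the fluorinated one with the carbon that bears chlorine, and here the structure shows a C2-C6 distance of 2.10 Å. The forecast of 2.18 Å for C2-C6 was 0.08 Å too long, which counts as a hit. For scale, we note beside these what the two contacts become once the ring is closed: the calculation ends with a C3-C8 distance of 1.54 Å at the product end of the path and a C2-C6 distance of 1.53 Å. The vibration that carries the system over the top is a single imaginary frequency of 456i cm-1, and within it C2-C6 makes up 70% of the stretching of the two forming bonds in the imaginary mode.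

How high does the saddle point lie? We need a convention for that, so let us write it in the corner of the board: barriers are counted from the separated molecules; unless something else is named they are given in electronic energy with zero-point energy, in the gas phase, at PBE0-D3(BJ)/def2-TZVP//B3LYP-D3(BJ)/def2-SVP. We can split the climb into its parts on the geometry level: the 19.0 kcal/mol of electronic energy to distort partner A, the 12.8 kcal/mol of electronic energy to distort partner B and the electronic interaction energy of -19.8 kcal/mol between them add up to the barrier of 12.0 kcal/mol in electronic energy above the separated molecules at B3LYP-D3(BJ)/def2-SVP in the gas phase. With the convention from the corner of the board we arrive at a barrier in electronic energy with zero-point energy above the separated molecules at PBE0-D3(BJ)/def2-TZVP//B3LYP-D3(BJ)/def2-SVP in the gas phase that comes to 14.8 kcal/mol. For the height of the climb, the blind forecast of 17.0 kcal/mol for the barrier in electronic energy with zero-point energy above the separated molecules at PBE0-D3(BJ)/def2-TZVP//B3LYP-D3(BJ)/def2-SVP in the gas phase was 2.2 kcal/mol too high. On the far side of the saddle point we find a reaction energy in electronic energy with zero-point energy between the separate, relaxed molecules of the two sides at PBE0-D3(BJ)/def2-TZVP//B3LYP-D3(BJ)/def2-SVP in the gas phase that comes to -44.5 kcal/mol.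

What remains is the question of how far the bonds have come when the system stands at the top. One more convention for the corner of the board: bond orders are Wiberg bond orders in the IAO basis and charges are IAO charges, at B3LYP-D3(BJ)/def2-SVP. For the two new bonds we get a C3-C8 bond order of 0.25 at the transition state and a C2-C6 bond order of 0.45. In terms of the way each has to go, C3-C8 has made 25% of its change in bond order, and C2-C6 has made 44% of its change in bond order. Among the bonds that are already there, the calculation has a C1-C4 bond order of 1.31, a C4-C2 bond order of 1.41 and a C8-C6 bond order of 1.42. We can also ask what has passed between the two molecules by then: partner A has given up 0.14 e of charge at the transition state. Putting the two new bonds on one scale, on average the two forming bonds stand at 34% of their change in bond order at the transition state. As to where on the path the saddle point stands, the blind forecast that the transition state would be central does not hold: this is an early transition state.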